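`C[S:1]C.C#C[CH2:8][Br:5]`

Two methyl groups sit on S1 of `C[S:1]C`. In `C#C[CH2:8][Br:5]`, C8 carries Br5 and two hydrogens, and its remaining neighbour is a carbon of the terminal carbon-carbon triple bond. The reaction as drawn is `C[S:1]C.C#C[CH2:8][Br:5]>>C#C[CH2:8][S+:1](C)C.[Br-:5]`. Here S1-C8 forms and C8-Br5 breaks. Two neutral partners on the left become a positively charged sulfur species and a free bromide on the right.

As drawn, from left to right, this step is a bimolecular alkylation of a sulfide by an alkyl halide to a sulfonium salt.

How high should the barrier be? The forecaster pictured S1 approaching C8 on the side opposite to Br5. The forecaster reasoned that C8 was a primary carbon and easy to reach. The neighbouring triple bond was expected to lower the barrier through conjugation at C8. Bromide should be a good leaving group. The forecaster judged the sulfur of a neutral sulfide a competent nucleophile toward such a carbon. It concluded that these points together should give a barrier within reach of two neutral partners.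

Where should the step end? The forecaster reasoned that creating ions from neutral partners would cost energy. It thought the surrounding medium would screen both ions. It also judged the new sulfur-carbon bond reasonably strong and the lost carbon-bromine bond weak. It concluded that the products would lie above the separated reactants, which would make the step endothermic.

What does the calculation say? The level is ωB97M-V/def2-TZVP//B3LYP-D3(BJ)/ma-def2-SVP (with p functions on hydrogen) in a conductor-like polarizable continuum model of acetonitrile and the energies are given in electronic energy, unless something else is named; a barrier is counted from the separated molecules; the geometries were optimised in that medium too.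

The calculation gives the step a barrier in electronic energy above the separated molecules at ωB97M-V/def2-TZVP//B3LYP-D3(BJ)/ma-def2-SVP (with p functions on hydrogen) in a conductor-like polarizable continuum model of acetonitrile that comes to 16.2 kcal/mol. As to that climb, the blind forecast of 17.0 kcal/mol for the barrier in electronic energy above the separated molecules at ωB97M-V/def2-TZVP//B3LYP-D3(BJ)/ma-def2-SVP (with p functions on hydrogen) in a conductor-like polarizable continuum model of acetonitrile was 0.8 kcal/mol too high, which counts as a hit.

Does the height stay put when the kind of energy changes? Zero-point energy is the vibrational energy that a molecule keeps even in its lowest state. With that term included, the step shows a barrier in electronic energy with zero-point energy above the separated molecules at ωB97M-V/def2-TZVP//B3LYP-D3(BJ)/ma-def2-SVP (with p functions on hydrogen) in a conductor-like polarizable continuum model of acetonitrile that comes to 16.4 kcal/mol.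

Enthalpy is the next term, and going from electronic energy to enthalpy at B3LYP-D3(BJ)/ma-def2-SVP (with p functions on hydrogen) in a conductor-like polarizable continuum model of acetonitrile moves the barrier, counted from the separated molecules, by 0.3 kcal/mol, which counts as about the same. The step then shows a barrier in enthalpy above the separated molecules at ωB97M-V/def2-TZVP//B3LYP-D3(BJ)/ma-def2-SVP (with p functions on hydrogen) in a conductor-like polarizable continuum model of acetonitrile that comes to 16.5 kcal/mol.

Free energy comes next, and going from electronic energy to free energy (harmonic, 1 atm) at B3LYP-D3(BJ)/ma-def2-SVP (with p functions on hydrogen) in a conductor-like polarizable continuum model of acetonitrile raises the barrier, counted from the separated molecules, by 10.6 kcal/mol. The resulting figure is a barrier in free energy (harmonic, 1 atm) above the separated molecules at ωB97M-V/def2-TZVP//B3LYP-D3(BJ)/ma-def2-SVP (with p functions on hydrogen) in a conductor-like polarizable continuum model of acetonitrile that comes to 26.8 kcal/mol. With the low modes after Grimme, the step has a barrier in free energy (low modes after Grimme, 1 atm) above the separated molecules at ωB97M-V/def2-TZVP//B3LYP-D3(BJ)/ma-def2-SVP (with p functions on hydrogen) in a conductor-like polarizable continuum model of acetonitrile that comes to 27.6 kcal/mol.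

The standard state is the remaining question. Here the step has a barrier in free energy (low modes after Grimme, 1 M) above the separated molecules at ωB97M-V/def2-TZVP//B3LYP-D3(BJ)/ma-def2-SVP (with p functions on hydrogen) in a conductor-like polarizable continuum model of acetonitrile that comes to 25.7 kcal/mol. The harmonic treatment gives a barrier in free energy (harmonic, 1 M) above the separated molecules at ωB97M-V/def2-TZVP//B3LYP-D3(BJ)/ma-def2-SVP (with p functions on hydrogen) in a conductor-like polarizable continuum model of acetonitrile that comes to 24.9 kcal/mol.

Where does the step lead? The path has a -11.5 kcal/mol reaction energy in electronic energy between the minima at the two ends of the path at ωB97M-V/def2-TZVP//B3LYP-D3(BJ)/ma-def2-SVP (with p functions on hydrogen) in a conductor-like polarizable continuum model of acetonitrile. It also has a -11.1 kcal/mol reaction energy in electronic energy between the minima at the two ends of the path at B3LYP-D3(BJ)/ma-def2-SVP (with p functions on hydrogen) in a conductor-like polarizable continuum model of acetonitrile. The step has a -7.5 kcal/mol reaction energy in electronic energy between the separate, relaxed molecules of the two sides at ωB97M-V/def2-TZVP//B3LYP-D3(BJ)/ma-def2-SVP (with p functions on hydrogen) in a conductor-like polarizable continuum model of acetonitrile. The blind forecast of 3.0 kcal/mol for the reaction energy in electronic energy between the separate, relaxed molecules of the two sides at ωB97M-V/def2-TZVP//B3LYP-D3(BJ)/ma-def2-SVP (with p functions on hydrogen) in a conductor-like polarizable continuum model of acetonitrile was 10.5 kcal/mol too high.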